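`FC(F)[CH2:3][OH:6].C/[N:1]=[CH:4]/C1CC1`

What does the one group on C3 change at the transition state? On the board stands the difluoromethyl member: `FC(F)[CH2:3][OH:6].C/[N:1]=[CH:4]/C1CC1>>FC(F)[CH:3]=[O:6].C[NH:1][CH2:4]C1CC1`. The methoxymethyl member carries `COC[CH2:3][OH:6]` in place of `[OH:6][CH2:3]C(F)F`, and the partner `C/[N:1]=[CH:4]/C1CC1` stays as it is. We follow two hydrogens. H3 moves from C3 to C4, and H6 moves from O6 to N1, so H3-C4 and H6-N1 form while H3-C3 and O6-H6 break. The group we swap is bonded directly to C3, an atom that gives up H3 and also carries O6. How high is the barrier with each group? Does the swap act on H3-C3, the bond on the group's own carbon, or does it reach the oxygen end as well?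

Unless something else is named, barriers are counted from the separated molecules and given in electronic energy, in the gas phase, at ωB97M-V/def2-TZVP//B3LYP-D3(BJ)/def2-SVP. In the calculation, going from the difluoromethyl member to the methoxymethyl member raises the barrier in electronic energy above the separated molecules at ωB97M-V/def2-TZVP//B3LYP-D3(BJ)/def2-SVP in the gas phase by 3.6 kcal/mol, from 28.1 kcal/mol to 31.7 kcal/mol.

Now we look at the two saddle points, and we write out all four distances for each. The optimised difluoromethyl structure has lengths of 1.51 Å for H3-C4 and 1.08 Å for H6-N1 and 1.28 Å for H3-C3 and 1.54 Å for O6-H6 at the transition state of the difluoromethyl member. The methoxymethyl structure has lengths of 1.52 Å for H3-C4 and 1.12 Å for H6-N1 and 1.27 Å for H3-C3 and 1.42 Å for O6-H6 at the transition state of the methoxymethyl member. We begin at the carbon end, with H3-C3 and H3-C4, and we also want to see how far each bond has travelled. Bond orders are Wiberg bond orders in the IAO basis, at B3LYP-D3(BJ)/def2-SVP. The two members are about the same in the H3-C4 distance, the H3-C3 distance, the share of its change in bond order that H3-C4 has made and the share of its change in bond order that H3-C3 has made, all at the transition state.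

Our next stop is the oxygen, bonded to C3. What has happened to O6-H6? O6-H6 at the transition state of the difluoromethyl member, 1.54 Å, is longer than that bond at the transition state of the methoxymethyl member, 1.42 Å, and the share of its change in bond order that O6-H6 has made at the transition state of the difluoromethyl member, 77%, is larger than that at the transition state of the methoxymethyl member, 69%. And at N1, where H6 arrives? H6-N1 at the transition state of the difluoromethyl member, 1.08 Å, is shorter than that bond at the transition state of the methoxymethyl member, 1.12 Å, and the share of its change in bond order that H6-N1 has made at the transition state of the difluoromethyl member, 75%, is larger than that at the transition state of the methoxymethyl member, 67%.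

How do the bonds stand against each other inside each member? At the transition state of the difluoromethyl member, O6-H6 and H6-N1 are about equally far along, and at the transition state of the difluoromethyl member, H3-C3 is less advanced than O6-H6. O6-H6 and H6-N1 are about equally far along at the transition state of the methoxymethyl member, and at the transition state of the methoxymethyl member, O6-H6 is further along than H3-C3. We also place both saddle points on their paths: the transition state is central in both members.

Where does the step end for each member? The reaction energy in electronic energy between the separate, relaxed molecules of the two sides at ωB97M-V/def2-TZVP//B3LYP-D3(BJ)/def2-SVP in the gas phase for the difluoromethyl member, 6.9 kcal/mol, is higher than that for the methoxymethyl member, 2.9 kcal/mol.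

Does the O6-H6 distance at the transition state go along with the barrier here?

In this pair the lower barrier in electronic energy above the separated molecules at ωB97M-V/def2-TZVP//B3LYP-D3(BJ)/def2-SVP in the gas phase goes with the longer O6-H6 distance at the transition state.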